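`O=[C:3]=[CH:5]Br.COC(OC)[CH:1]=[O:9]>>COC(OC)[C@@H:1]1[C@H:5](Br)[C:3](=O)[O:9]1`

`O=[C:3]=[CH:5]Br.FC(F)[CH:1]=[O:9]>>O=[C:3]1[C@H:5](Br)[C@H:1](C(F)F)[O:9]1`

The two reactions shown share their class: either one, taken from left to right as drawn, is a [2+2] cycloaddition of a ketene with a carbonyl compound to a beta-lactone.

The dimethoxymethyl member and the difluoromethyl member start from the same ketene, which carries a hydrogen and a bromine on C5 and has its carbonyl carbon C3 double-bonded to C5. On the left-hand side of each reaction this ketene stands beside an aldehyde, with C1 double-bonded to O9. On the right-hand side stands one molecule, a beta-lactone with a four-membered ring. In both members the right-hand side has two bonds that the left-hand side lacks: C5-C1 forms, joining the bromine-bearing carbon to the aldehyde carbon, and C3-O9 forms, joining the ketene's carbonyl carbon to the aldehyde oxygen. C5-C3 drops to a single bond, and C1-O9 drops to a single bond. The ring runs from C1 through C5, C3 and O9 back to C1.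

One group is changed from one member to the other, and it sits on C1, an atom whose bonds change. In the dimethoxymethyl member that group is a carbon bearing two methoxy groups; in the difluoromethyl member it is a carbon bearing two fluorines. On the left-hand side the group stands on the aldehyde carbon; on the right-hand side it stands on the ring carbon C1, bonded to C5 and O9.

For both members the reaction energy is taken between the separate, relaxed molecules of the two sides, right-hand side less left-hand side; reaction energies are ranked with their signs, the more negative being the lower, and not ranked at 1.0 kcal/mol or less apart; in the solvent model no structure is relaxed again: reactants and products stand as optimised in the gas phase; the level B3LYP-D3(BJ)/def2-SVP and electronic energy are common to the four reaction energies.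

In the gas phase the reaction energy of the dimethoxymethyl member is -38.7 kcal/mol and that of the difluoromethyl member -38.9 kcal/mol, 0.2 kcal/mol from each other: no lower member is named.

The dimethoxymethyl member's reaction energy in a conductor-like polarizable continuum model of acetonitrile amounts to -39.2 kcal/mol, the difluoromethyl member's to -40.3 kcal/mol: the difluoromethyl member is lower in reaction energy by 1.1 kcal/mol.

The difluoromethyl member's reaction energy less the dimethoxymethyl member's equals the energy of an exchange on paper, in which the difluoromethyl member's reaction runs forwards and the dimethoxymethyl member's backwards.

The step from the gas phase to the conductor-like model of acetonitrile changes the reaction energy of the dimethoxymethyl member by -0.5 kcal/mol and that of the difluoromethyl member by -1.4 kcal/mol; the difference was -0.2 kcal/mol and becomes -1.1 kcal/mol: a change of 0.9 kcal/mol.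

From 357 reactions of this class 461 pairs were formed and counted: one reaction energy shifts by 0.5 kcal/mol and a pair's difference by 0.3 kcal/mol (median sizes); in eight pairs out of ten the difference changes by 0.8 kcal/mol at most; a lower member can be named in the gas phase in 393 pairs: in the conductor-like model of acetonitrile the same member is lower in 383, the other in none, and the call is too close in 10; this pair is one of the pairs counted for the class.

If a further pair from the class is to be judged, no correction is applied: the difference in the gas phase is taken over in the conductor-like model of acetonitrile, and eight times out of ten that misses by 0.8 kcal/mol or less; the ranking is kept in 383 of 393 ranked pairs; for a single reaction energy the median shift is 0.5 kcal/mol: above a difference's 0.3 kcal/mol, yet under twice that; the 0.8 kcal/mol reflects how the differences scatter, not how accurate the continuum model is.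

Carried over unchanged, this pair's difference would be off by 0.9 kcal/mol, outside the 0.8 kcal/mol allowed; and a ranking is possible in the conductor-like model of acetonitrile (the difluoromethyl member lower) but not in the gas phase.

How often such an estimate holds was counted on some computed cases of the class; for further cases it may hold less often.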